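`CCOc1cc[n:9]cc1.C[CH:2](C)[Cl:7]`

The first partner is a ring of six atoms, five of them carbon. N9 is the ring nitrogen and carries no group of its own, and an ethoxy group stands on the ring carbon opposite N9. C2 in the second partner carries two methyl groups, one hydrogen and Cl7. The reaction as drawn is `CCOc1cc[n:9]cc1.C[CH:2](C)[Cl:7]>>CCOc1cc[n+:9]([CH:2](C)C)cc1.[Cl-:7]`. N9-C2 forms and C2-Cl7 breaks. As drawn, from left to right, this step is a Menshutkin-type alkylation of an azine at nitrogen by an alkyl halide.

How hard should this be, and how should it run? The forecaster reasoned that a neutral nitrogen attacking a secondary alkyl chloride would be sluggish. It reasoned that chloride would be a mediocre leaving group, and it thought that the secondary centre would penalize a tight transition state. The barrier was thought to be correspondingly high. The forecaster argued that the leaving group would have to be pushed along before the new bond was substantially made, so it expected C2-Cl7 to change earlier than N9-C2. The forming bond was thought to generate charge separation that the solvent would only partly repay. The forecaster assumed that the ion-paired products would lie above the neutral complex, so it expected a late transition state. The forecaster pictured a single passage over one saddle with no intermediate and no plateau, and it concluded that the path would run in one stage.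

Now the path itself, from the reactant end. What follows is electronic energy at B3LYP-D3(BJ)/ma-def2-SVP (with p functions on hydrogen) in a conductor-like polarizable continuum model of acetonitrile wherever nothing else is named, with each barrier counted from the complex of the two partners; the geometries were optimised in that medium too. The bond orders are of Wiberg's kind, in the IAO basis and the charges are IAO charges. The distances to look at are N9-C2 and C2-Cl7. At 26% of the stretch of the path in which the bonds change the electronic energy at B3LYP-D3(BJ)/ma-def2-SVP (with p functions on hydrogen) in a conductor-like polarizable continuum model of acetonitrile is 16.4 kcal/mol above the complex of the two partners, with N9-C2 at 2.53 Å (bond order 0.10), C2-Cl7 at 2.28 Å (0.58).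

Where does the transition state lie? The transition state lies at 40% of the stretch of the path in which the bonds change. The blind forecast that the transition state would be late does not hold: the two forming and breaking bonds have made 41% of their change in bond order at the transition state, on average: by that measure (under 40% early, over 60% late) it is central; where it lies on the way, in per cent of the stretch, is another measure.

How high is the saddle point? The climb comes out as a 25.1 kcal/mol barrier in electronic energy above the complex of the two partners at ωB97M-V/def2-TZVP//B3LYP-D3(BJ)/ma-def2-SVP (with p functions on hydrogen) in a conductor-like polarizable continuum model of acetonitrile. Beside it stands an 18.1 kcal/mol barrier in electronic energy above the complex of the two partners at B3LYP-D3(BJ)/ma-def2-SVP (with p functions on hydrogen) in a conductor-like polarizable continuum model of acetonitrile. The blind forecast of 25.0 kcal/mol for the barrier in electronic energy above the complex of the two partners at B3LYP-D3(BJ)/ma-def2-SVP (with p functions on hydrogen) in a conductor-like polarizable continuum model of acetonitrile came out 6.9 kcal/mol too high.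

Do C2-Cl7 and N9-C2 change together or one after the other? At the transition state, N9-C2 is less advanced than C2-Cl7. C2-Cl7 is half changed at 35% of the stretch of the path in which the bonds change, and N9-C2 is half changed at 62% of that stretch. The blind forecast that C2-Cl7 would change before N9-C2 along the path holds: along the path N9-C2 lags behind C2-Cl7.

The forecast that the path would run in one stage holds: along the path the bonds change in one stage.

Back to N9-C2 and C2-Cl7. At 96% of the stretch of the path in which the bonds change the electronic energy at B3LYP-D3(BJ)/ma-def2-SVP (with p functions on hydrogen) in a conductor-like polarizable continuum model of acetonitrile is 5.9 kcal/mol below the complex of the two partners, with N9-C2 at 1.71 Å (bond order 0.80), C2-Cl7 at 3.09 Å (0.02). At 96% of that stretch the path is not yet at its end: the energy there lies 17.6 kcal/mol above the minimum at the product end of the path. The calculation gives a reaction energy of -23.5 kcal/mol in electronic energy between the minima at the two ends of the path at B3LYP-D3(BJ)/ma-def2-SVP (with p functions on hydrogen) in a conductor-like polarizable continuum model of acetonitrile. At this level, the forecast that the ion-paired products would lie above the neutral complex does not hold. On the same geometries the more reliable ωB97M-V/def2-TZVP gives this step a reaction energy of -16.3 kcal/mol.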